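`C[NH:2][C:8](=O)[C:4](O)(O)O`

Keep your eye on C4-H2, N2-H2 and C4-C8, the bonds to be made and broken in this reaction: `C[NH:2][C:8](=O)[C:4](O)(O)O>>O[CH:4](O)O.C[N:2]=[C:8]=O`. Steps of two public data sets, computed anew, with the same pattern of forming, breaking and order-changing bonds between the same elements make up its class.

What do you have on the left? A single molecule, a secondary amide. N2 carries a methyl group, the hydrogen H2 and the carbonyl carbon C8. C8 carries a doubly bound oxygen and, as its third neighbour, C4. And what is C4? It is a carbon with three hydroxyl groups and no hydrogen at all, and its one link to the rest of the molecule is C4-C8. No atom on either side of the arrow carries a formal charge.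

Now, what has to change? Start with H2, the one hydrogen on nitrogen. N2-H2 breaks and C4-H2 forms, so you are taking that hydrogen from one neighbour of C8 to the other neighbour of C8. Notice that N2 and C4 are not bonded to each other in the drawing; C8 stands between them. Then look at C8 itself: C4-C8 breaks, which splits the one molecule into two, and N2-C8 rises to a double bond. Which atoms make up the reacting core? At the saddle point the reacting atoms form a ring of four atoms: N2, H2, C4 and C8.

And what do you get on the right? C4 now bears the former H2 where C8 used to be, beside its three hydroxyl groups. The other product is methyl isocyanate, where N2 bears no hydrogen and C8 has a double bond on each side.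

The geometries come from B3LYP-D3(BJ)/def2-SVP; the barriers, electronic energies in the gas phase, count from the minimum at the reactant end of the path. The barrier of this step: 94.7 kcal/mol at M06-2X/def2-TZVP; 95.5 kcal/mol at ωB97M-V/def2-TZVP; the move, +0.8 kcal/mol. Over 175 steps of the class, computed alike, that change has a median of -0.5 kcal/mol; its middle eight tenths run from -2.0 kcal/mol to +0.7 kcal/mol: this step lies over the upper end of that span. A small median move, -0.5 kcal/mol: what counts on a next step of this class computed alike is the allowance, 1.5 kcal/mol around the barrier at M06-2X/def2-TZVP with the median added: it held in eight of ten or more of these steps. For this step the sum is 94.2 kcal/mol and the barrier at ωB97M-V/def2-TZVP 95.5 kcal/mol: 1.3 kcal/mol apart, within the allowance; the allowance is the longer of the span's two sides, so a step beyond the span's nearer end can still lie within the allowance; without the median added the miss is 0.8 kcal/mol; this step is one of the 175 steps counted.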